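Let us put on the board what the forecaster could see, and what stayed hidden. Visible were the drawn structures, the list of changing bonds, the method and the medium. Hidden was every number of the calculation. The step is `[H]/[N:3]=[C:6](C)\N=[C:1](\C)[CH:8](C)[NH2:7]>>[H]/[N:7]=[CH:8]\C.C[C:6]1([NH2:3])N=[C:1]1C`. In the reactant `[H]/[N:3]=[C:6](C)\N=[C:1](\C)[CH:8](C)[NH2:7]` the amino nitrogen N7 carries H7 and sits on C8, and C8 is bonded to C1. In the products the former H7 sits on N3. Between the two pictures C8-C1 breaks and N7-H7 breaks, while N3-H7 forms and C1-C6 forms. The new C1-C6 bond closes a ring of three atoms in `CC1=NC1(C)N`, and the other fragment is `[H]/N=C\C`. At the saddle point the reacting atoms form a ring of six.

Now the reasoning of the forecaster. The forecaster pictured the step as a fragmentation of retro-ene type joined to a ring closure. It reasoned that a carbon-carbon single bond would have to be given up with little help from the hydrogen transfer. The forecaster argued that the small unsaturated ring should make the products costly, so the reaction should be uphill. From that the forecaster inferred a transition state that should look like the products. The cleaving carbon-carbon bond was expected to be long, and the hydrogen was expected to sit close to its new nitrogen. The barrier was expected to be high.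

We turn to the geometry at the saddle point. The calculation gives lengths of 1.98 Å for C1-C6 and 1.19 Å for N3-H7 and 2.53 Å for C8-C1 and 1.41 Å for N7-H7 at the transition state. Distances alone do not tell us how much bonding is left, and for that we need a convention: charges are IAO charges and bond orders are Wiberg bond orders in the IAO basis, at B3LYP-D3(BJ)/def2-SVP on the data set's geometries. On the carbon-carbon bond that breaks: C8-C1 stands at 68% of its change in bond order at the transition state. On the carbon-carbon bond that closes the small ring: C1-C6 stands at 28% of its change in bond order. For the hydrogen we have two shares: N3-H7 stands at 58% of its change in bond order, and N7-H7 stands at 60% of its change in bond order. The calculation compares the two ends of the hydrogen transfer directly: at the transition state, N7-H7 and N3-H7 are about equally far along. For the four bonds as a group: on average the four forming and breaking bonds stand at 54% of their change in bond order at the transition state. The calculation also gives a synchronicity of 0.84 at the transition state.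

Next we ask how high the saddle point stands, and we fix the convention before any energy goes on the board: barriers are counted from the reactant as the data set optimised it on its own; unless something else is named they are given in electronic energy, in the gas phase, at B3LYP-D3/TZVP. The energies are the RGD1 data set's own, at B3LYP-D3/TZVP; the set assigned the saddle point to this reaction with a trained classifier and reports no path followed from it at a DFT level; bond orders and charges are ours, at B3LYP-D3(BJ)/def2-SVP on the data set's geometries. For the forward direction the calculation gives a barrier in electronic energy at B3LYP-D3/TZVP in the gas phase (above the reactant as the data set optimised it on its own) that comes to 76.5 kcal/mol. For the balance between the two sides it gives a reaction energy of 43.8 kcal/mol in electronic energy at B3LYP-D3/TZVP in the gas phase (between the molecules of the two sides, each as the data set optimised it on its own). For the way back it gives a reverse barrier in electronic energy at B3LYP-D3/TZVP in the gas phase (above the separate products, each as the data set optimised it on its own) that comes to 32.6 kcal/mol.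

That leaves the verdicts, item by item. On the height of the barrier: the blind forecast of 48.0 kcal/mol for the barrier in electronic energy at B3LYP-D3/TZVP in the gas phase (above the reactant as the data set optimised it on its own) lies 28.5 kcal/mol under the calculated value. On the bond that takes up the hydrogen: the blind forecast of 1.28 Å for N3-H7 at the transition state is 0.09 Å longer than the calculated value and counts as a hit. On the cleaving carbon-carbon bond: the forecast of 2.15 Å for C8-C1 is 0.38 Å shorter than the calculated value. On the position of the saddle point: the blind forecast that the transition state would be late does not hold: the transition state is central.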